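Student: How near can somebody come to this transition state from the drawings alone?

Let us begin with what the forecaster could see. It had the two drawn molecules, the list of bonds that change, the level and the medium; no energy, no length and no bond order from the calculation was before it. To name the molecules: partner A is `C[Si](C)(C)[C:1]#[N+:6][O-:5]`, which bears C1, O5 and N6, and partner B is `COC(=O)[C:4]#[C:3]C(F)(F)F`, which bears C3 and C4. In partner A a trimethylsilyl group sits on C1, and C1, N6 and O5 stand in a row, with a formal positive charge on N6 and a formal negative one on O5. In partner B the triple bond runs between C3, which carries the trifluoromethyl group, and C4, which carries the ester group. C1-C3 forms and O5-C4 forms, so a ring of five atoms closes, and the product is `COC(=O)c1onc([Si](C)(C)C)c1C(F)(F)F`.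

The forecaster reasoned that the ester group pulls electron density from C4 and thereby makes C3 the electrophilic carbon. It thought that the trifluoromethyl group on C3 would reinforce this, which is probably mistaken, since that group tends instead to make the far carbon, C4, electrophilic. The forecaster judged the silyl group to be a weak donor and so mistook C1 for the nucleophilic end of partner A, which in a nitrile oxide is the oxygen, and on that premise it thought O5 the less reactive end. It therefore expected C1 to reach for C3, so that C1-C3 would be the shorter of the two new contacts and O5-C4 the longer. For the barrier, the forecaster argued that the two partners complement each other and that the electronic cost should be low. It expected the entropy price of bringing two molecules into one to come on top in the free energy. The forecaster assumed a very exothermic reaction, so it expected a transition state early on the path.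

Now to the optimised saddle point, taking the geometry before anything else. The carbon-carbon contact comes out as C1-C3 measuring 2.17 Å at the transition state. The forecast of 2.15 Å for C1-C3 was 0.02 Å too short, which counts as a hit. The carbon-oxygen contact is O5-C4 measuring 2.24 Å. On this second distance, the forecast of 2.45 Å for O5-C4 was 0.21 Å too long.

For the energies a convention is needed: unless something else is named, an energy here is a free energy (low modes after Grimme, 1 atm) at ωB97M-V/def2-TZVP on geometries from B3LYP-D3(BJ)/def2-SVP in the gas phase, and a barrier is counted from the separated molecules. At the geometry's own level the calculation finds a 7.8 kcal/mol barrier in electronic energy above the separated molecules at B3LYP-D3(BJ)/def2-SVP in the gas phase. The same analysis assigns an electronic distortion energy of partner A of 19.2 kcal/mol at B3LYP-D3(BJ)/def2-SVP in the gas phase and an electronic distortion energy of partner B of 10.4 kcal/mol at B3LYP-D3(BJ)/def2-SVP in the gas phase. Against these stands an electronic interaction energy of -21.9 kcal/mol between the two distorted partners at the transition state at B3LYP-D3(BJ)/def2-SVP in the gas phase. The quantity that was asked for is a 28.0 kcal/mol barrier in free energy (low modes after Grimme, 1 atm) above the separated molecules at ωB97M-V/def2-TZVP//B3LYP-D3(BJ)/def2-SVP in the gas phase. For that height, the blind forecast of 23.0 kcal/mol for the barrier in free energy (low modes after Grimme, 1 atm) above the separated molecules at ωB97M-V/def2-TZVP//B3LYP-D3(BJ)/def2-SVP in the gas phase was 5.0 kcal/mol too low. Across the whole step there is a reaction energy in free energy (low modes after Grimme, 1 atm) between the separate, relaxed molecules of the two sides at ωB97M-V/def2-TZVP//B3LYP-D3(BJ)/def2-SVP in the gas phase that comes to -57.1 kcal/mol.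

What remains is where on the path the saddle point lies, and for that a word on terms: by bond order is meant the Wiberg bond order in the IAO basis, by charge the IAO charge, at B3LYP-D3(BJ)/def2-SVP. For the carbon-carbon bond, C1-C3 has covered 26% of the way to its product bond order at the transition state. For the carbon-oxygen bond, O5-C4 has covered 19% of the way to its product bond order. On average the two forming bonds stand at 22% of their change in bond order. As to the position, the blind forecast that the transition state would be early holds: the transition state is early.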